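How high is the barrier for this step?

`C[C@@H]1SC(=O)C(C)(C)[C:4]1=[O:2].[IrH+:6]<-1<-2<-3<-45(<-[cH]6[cH]4[cH-]3[cH]2[cH]61)<-[NH2:1]CC[N:3]5S(c1ccc(cc1)C)(=O)=O>>C[C@@H]1SC(=O)C(C)(C)[C@H:4]1[OH:2].[Ir+:6]<-1<-2<-3<-45([N:3](S(c6ccc(C)cc6)(=O)=O)CC[NH:1]5)<-[cH]5[cH]1[cH-]2[cH]3[cH]45`

What happens here is a transfer of two hydrogens, one from iridium and one from nitrogen, to a carbonyl group. By the drawing, C4-H6 and O2-H1 form, and Ir6-H6 and N1-H1 break. Both energies and geometries rest on the neural network potential OrbMol v2. The ligands of Ir6 at the start include cyclopentadienyl and a tosylated ethylenediamine; H6 sits on Ir6, H1 sits on N1, and the tosyl group sits on N3. The ketone carbon C4 lies in a five-membered ring that also holds a sulfur atom and a thioester carbonyl. The charges drawn on the metal and on its ring cancel, and the complex is neutral. The two molecules lie together as one complex at the start and at the end.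

The forecaster had the drawing, the kind of step, the method and a note on the starting form, but no number. The forecaster took H6 as hydridic and H1 as acidic, and it had them move together through a ring of Ir6, H6, C4, O2, H1 and N1, with the hydride leading and the proton following late. It judged the ketone fairly electrophilic, as the sulfur-bearing carbon and the nearby thioester carbonyl withdrew electrons, and it thought the five-membered ring accepted a tetrahedral C4 readily. The dimethyl carbon beside C4 and the methyl on the other side seemed to hinder the hydride's approach and to push the barrier up a little. The forecaster judged the unsubstituted cyclopentadienyl ring a weaker donor than a permethylated one, which left the hydride only moderately strong, and it reasoned that the tosyl group made the proton on N1 more acidic. Starting from a hydrogen-bonded complex, it settled on a modest barrier. For the product it counted on donation from N3 and on the alcohol's hydrogen bond to N1, and it judged the new bonds to pay for the lost ones, with relief at the ketone tilting the step slightly downhill. It pictured the saddle near the middle but somewhat early.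

The geometries come first. At the saddle point the hydride lies nearer to carbon than to the metal but still bridges both, and the proton is on the move. In the first minimum Ir6-H6 is 1.59 Å, at the transition state 1.93 Å, and in the first minimum N1-H1 is 1.02 Å, at the saddle point 1.20 Å. C4-H6 is 1.21 Å at the saddle point and 1.09 Å in the second minimum, and in the second minimum O2-H1 reads 0.97 Å. O2-C4 is 1.21 Å in the first minimum, 1.32 Å at the transition state and 1.41 Å in the second minimum. Ir6-N1 runs from 2.15 Å through 2.09 Å in the transition state to 1.93 Å, and Ir6-N3 passes from 2.12 Å through 2.08 Å at the saddle to 2.04 Å. The angle Ir6-H6-C4 measures 154° at the saddle point, and at the transition state the angle N1-H1-O2 comes to 164°. The saddle-point length of O2-H1 is left out, as the method fixes it less well. The guess for C4-H6 at the transition state, 1.58 Å, lay 0.37 Å too long, and the forecast of 1.72 Å for Ir6-H6 in the transition structure lay 0.21 Å too short.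

The energies come next. OrbMol v2 approximates ωB97M-V/def2-TZVPD; a small network taught at that level on similar steps corrected the electronic energies. Zero-point energy is missing from the electronic energies, while a hydrogen moves in this step. Values are gas-phase electronic energy, counted from the starting form. The step carries a 21.7 kcal/mol barrier and a barrier of 13.2 kcal/mol for the way back. The start is one located arrangement of the partners, in one conformer, which need not be the lowest. On the barrier the forecaster gave 10.0 kcal/mol, which is 11.7 kcal/mol too low. Counted from the start, the final form is 8.5 kcal/mol higher, and for end minus start the guess was -3.0 kcal/mol, 11.5 kcal/mol too low. Only this step of the cycle was calculated.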